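`C[CH:10]=[CH2:6].C1CCC([C:4](=[O:2])[O:8][OH:1])C1`

Notes to self, start from the drawing. C10 carries a methyl group and C6 is a methylene end, and the two are joined by the double bond. In the other molecule, C4 carries a five-membered carbon ring and a doubly bonded O2, and it is also joined to O8. O8 is joined to O1, and O1 carries H1.

The step as drawn: `C[CH:10]=[CH2:6].C1CCC([C:4](=[O:2])[O:8][OH:1])C1>>C[C@@H:10]1[CH2:6][O:1]1.C1CCC([C:4]([OH:2])=[O:8])C1`

As drawn, from left to right, this step is an epoxidation of an alkene by a peracid (the Prilezhaev reaction).

Reading the two sides against each other, three bonds form and two break. C6-O1 and C10-O1 are new, and O1 closes a three-membered ring with C6 and C10. H1-O2 is new as well. O1-H1 and O1-O8 are lost. C6-C10 drops to a single bond, C4-O2 drops to a single bond, and O8-C4 rises to a double bond.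

The saddle point and the minima on both sides were optimised at B3LYP-D3(BJ)/def2-SVP in the gas phase. Every other level here is a single point on those geometries. Three things to pin down. How high is the barrier at the geometry's own level? What does each other level give? How far from the geometry's own value does each of them stand?

From here on, unless the sentence names something else, read every energy as electronic energy at B3LYP-D3(BJ)/def2-SVP in the gas phase and every barrier as measured from the separated molecules. In the calculation, the geometry's own level puts the step at a barrier of 13.2 kcal/mol at B3LYP-D3(BJ)/def2-SVP in the gas phase, in electronic energy, above the separated molecules. The first single point has a barrier of 16.7 kcal/mol at PBE0-D3(BJ)/def2-SVP//B3LYP-D3(BJ)/def2-SVP in the gas phase, in electronic energy, above the separated molecules. Swapping the basis set alone, the step shows a barrier of 17.9 kcal/mol at PBE0-D3(BJ)/def2-TZVP//B3LYP-D3(BJ)/def2-SVP in the gas phase, in electronic energy, above the separated molecules. Staying with that basis set, a different functional gives a barrier of 24.4 kcal/mol at ωB97M-V/def2-TZVP//B3LYP-D3(BJ)/def2-SVP in the gas phase, in electronic energy, above the separated molecules. The remaining level has a basis set of its own, and there the step has a barrier of 26.5 kcal/mol at M06-2X/6-311+G(d,p)//B3LYP-D3(BJ)/def2-SVP in the gas phase, in electronic energy, above the separated molecules.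

Now the whole step, from one side of the arrow to the other. The geometry's own level gives a reaction energy of -47.6 kcal/mol at B3LYP-D3(BJ)/def2-SVP in the gas phase, in electronic energy, between the separate, relaxed molecules of the two sides. The first single point has a reaction energy of -53.0 kcal/mol at PBE0-D3(BJ)/def2-SVP//B3LYP-D3(BJ)/def2-SVP in the gas phase, in electronic energy, between the separate, relaxed molecules of the two sides. The basis set swap gives a reaction energy of -50.5 kcal/mol at PBE0-D3(BJ)/def2-TZVP//B3LYP-D3(BJ)/def2-SVP in the gas phase, in electronic energy, between the separate, relaxed molecules of the two sides. The different functional has a reaction energy of -49.3 kcal/mol at ωB97M-V/def2-TZVP//B3LYP-D3(BJ)/def2-SVP in the gas phase, in electronic energy, between the separate, relaxed molecules of the two sides. The remaining level gives a reaction energy of -54.5 kcal/mol at M06-2X/6-311+G(d,p)//B3LYP-D3(BJ)/def2-SVP in the gas phase, in electronic energy, between the separate, relaxed molecules of the two sides.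

Back to the barrier, same order of levels, each one now set against the geometry's own value. Going from B3LYP-D3(BJ)/def2-SVP to PBE0-D3(BJ)/def2-SVP//B3LYP-D3(BJ)/def2-SVP, in electronic energy in the gas phase, raises the barrier, counted from the separated molecules, by 3.5 kcal/mol. With the basis set swapped, going from B3LYP-D3(BJ)/def2-SVP to PBE0-D3(BJ)/def2-TZVP//B3LYP-D3(BJ)/def2-SVP, in electronic energy in the gas phase, raises the barrier, counted from the separated molecules, by 4.7 kcal/mol. Next in line, going from B3LYP-D3(BJ)/def2-SVP to ωB97M-V/def2-TZVP//B3LYP-D3(BJ)/def2-SVP, in electronic energy in the gas phase, raises the barrier, counted from the separated molecules, by 11.2 kcal/mol. And for the remaining level, going from B3LYP-D3(BJ)/def2-SVP to M06-2X/6-311+G(d,p)//B3LYP-D3(BJ)/def2-SVP, in electronic energy in the gas phase, raises the barrier, counted from the separated molecules, by 13.3 kcal/mol.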